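`Cl/[CH:2]=[CH:1]/[CH:4]=[CH2:8].O=C/[CH:9]=[CH:6]/Cl`

Student: If a paper quotes a barrier for this cycloaddition, how high is it, and what does the number turn into when the level of theory is changed?

Tutor: Begin with the ring in which the bonds change. At the saddle point the reacting atoms C8, C4, C1, C2, C6 and C9 form a ring of six atoms, in the endo arrangement, with the diene s-cis. The diene is `Cl/[CH:2]=[CH:1]/[CH:4]=[CH2:8]` and its partner is `O=C/[CH:9]=[CH:6]/Cl`. Two bonds form: C8-C9 is a new bond, and C2-C6 is a new bond. Inside the diene, C8-C4 drops to a single bond and C1-C2 drops to a single bond, while C4-C1 rises to a double bond. In the partner, C9-C6 drops to a single bond. The product is `O=C[C@H:9]1[CH2:8][CH:4]=[CH:1][C@@H:2](Cl)[C@@H:6]1Cl`, a cyclohexene that carries a chlorine on C2, a chlorine on C6 and the aldehyde group on C9.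

The structures tell us which bonds change; they are silent on the energy. How high is the saddle point above the two molecules? How does that height read at each of the other levels? Before any value, the convention: the level is B3LYP-D3(BJ)/def2-SVP in the gas phase and the energies are given in electronic energy, unless something else is named; a barrier is counted from the separated molecules. All further levels are single points on those optimised structures.

As for the barriers, keeping the structures of the saddle point and of the minima on both sides as B3LYP-D3(BJ)/def2-SVP gave them, the barrier in electronic energy above the separated molecules in the gas phase is 11.5 kcal/mol at B3LYP-D3(BJ)/def2-SVP, 23.7 kcal/mol at B3LYP/6-31G(d), 16.5 kcal/mol at B3LYP-D3(BJ)/def2-TZVP, 14.7 kcal/mol at M06-2X/6-311+G(d,p), 14.1 kcal/mol at PBE0-D3(BJ)/def2-TZVP and 16.5 kcal/mol at ωB97X-D/def2-SVP.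

Now the reaction energies. At the geometry's own level the calculation finds a -46.2 kcal/mol reaction energy in electronic energy between the separate, relaxed molecules of the two sides at B3LYP-D3(BJ)/def2-SVP in the gas phase. Next to it stands a -34.2 kcal/mol reaction energy in electronic energy between the separate, relaxed molecules of the two sides at B3LYP/6-31G(d)//B3LYP-D3(BJ)/def2-SVP in the gas phase. Then comes a -37.1 kcal/mol reaction energy in electronic energy between the separate, relaxed molecules of the two sides at B3LYP-D3(BJ)/def2-TZVP//B3LYP-D3(BJ)/def2-SVP in the gas phase. The next single point yields a -48.1 kcal/mol reaction energy in electronic energy between the separate, relaxed molecules of the two sides at M06-2X/6-311+G(d,p)//B3LYP-D3(BJ)/def2-SVP in the gas phase. After that we have a -46.9 kcal/mol reaction energy in electronic energy between the separate, relaxed molecules of the two sides at PBE0-D3(BJ)/def2-TZVP//B3LYP-D3(BJ)/def2-SVP in the gas phase. The remaining one is a -52.2 kcal/mol reaction energy in electronic energy between the separate, relaxed molecules of the two sides at ωB97X-D/def2-SVP//B3LYP-D3(BJ)/def2-SVP in the gas phase.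

What are the shifts of the barrier against the geometry's own level? Take them in the same sequence. Going from B3LYP-D3(BJ)/def2-SVP to B3LYP/6-31G(d)//B3LYP-D3(BJ)/def2-SVP, in electronic energy in the gas phase, raises the barrier, counted from the separated molecules, by 12.2 kcal/mol. Going from B3LYP-D3(BJ)/def2-SVP to B3LYP-D3(BJ)/def2-TZVP//B3LYP-D3(BJ)/def2-SVP, in electronic energy in the gas phase, raises the barrier, counted from the separated molecules, by 5.0 kcal/mol. Going from B3LYP-D3(BJ)/def2-SVP to M06-2X/6-311+G(d,p)//B3LYP-D3(BJ)/def2-SVP, in electronic energy in the gas phase, raises the barrier, counted from the separated molecules, by 3.2 kcal/mol. Going from B3LYP-D3(BJ)/def2-SVP to PBE0-D3(BJ)/def2-TZVP//B3LYP-D3(BJ)/def2-SVP, in electronic energy in the gas phase, raises the barrier, counted from the separated molecules, by 2.5 kcal/mol. Going from B3LYP-D3(BJ)/def2-SVP to ωB97X-D/def2-SVP//B3LYP-D3(BJ)/def2-SVP, in electronic energy in the gas phase, raises the barrier, counted from the separated molecules, by 5.0 kcal/mol.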